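Start with the groups at the reacting atoms, as the drawing gives them: `Cc1ccc([N:5]=[N+:3]=[N-:8])cc1.COC[CH:2]=[CH2:4]>>COC[C@H:2]1[N:5](c2ccc(C)cc2)[N:3]=[N:8][CH2:4]1`. As drawn, from left to right, this step is a 1,3-dipolar cycloaddition of an azide to an alkene.

The azide is a chain of three nitrogens, N5, N3 and N8, drawn with a double bond N5-N3 and a double bond N3-N8. N5 is the end of the chain that is bonded to a benzene ring, and that ring carries a methyl group at the position opposite N5. N3, in the middle, bears a formal positive charge and no group of its own. N8, at the free end, bears a formal negative charge and no group at all.

The partner has its double bond between C2 and C4. C4 is a bare methylene end with two hydrogens on it. C2 bears one hydrogen and a methoxymethyl group: a methylene carbon joined to an oxygen, and that oxygen carries a methyl group. So each molecule has one end with a group on it, N5 and C2, and one end with none, N8 and C4.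

As drawn, the two ends with groups are joined to each other, and so are the two ends without. Two bonds form: N5-C2 and N8-C4. The bond C2-C4 drops to a single bond, and N5-N3 drops to a single bond. N3-N8 is drawn double on both sides of the arrow. Nothing on the benzene ring or in the methoxymethyl group is on the list of changing bonds.

What is new in the product is a ring of C2, N5, N3, N8 and C4, with no formal charges left on it. N5 now carries the benzene ring and two ring neighbours, and C2, with four different neighbours, is a stereocentre drawn as one hand.

B3LYP-D3(BJ)/def2-SVP for energies, geometries and harmonic frequencies alike, ideal gases at 298.15 K and 1 atm each; in this class two molecules meet at the saddle point, and barriers count from the separated molecules. A Gibbs free energy of activation adds to the electronic barrier the changes in zero-point energy, thermal enthalpy and, times minus the temperature, entropy. This reaction's barrier: 11.5 kcal/mol in electronic energy, 24.6 kcal/mol in free energy; the correction is +13.1 kcal/mol. The entropy term alone comes to +12.4 kcal/mol: at the saddle point two molecules move as one unit, and free motion has turned into vibration. 470 reactions of the class are counted: their median correction is +13.9 kcal/mol, and four of five run from +12.9 kcal/mol to +15.1 kcal/mol; here it lies inside that range. A margin of 1.2 kcal/mol around the electronic barrier plus 13.9 kcal/mol took in at least four in five of these reactions: keep it for a further reaction. This reaction's own sum, 25.4 kcal/mol, misses the computed 24.6 kcal/mol by 0.8 kcal/mol: inside the margin. This step's electronic barrier is better taken from ωB97M-V/def2-TZVP, which on the same geometries gives 18.5 kcal/mol.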